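How high is the barrier of the step below at each of three levels of theory, and how far do the numbers differ between those levels?

The answer starts with the groups on the reacting atoms. One reactant, `CC(C)/[CH:6]=[S+:2]/[O-:3]`, has an isopropyl group on C6. C6 is double-bonded to S2, and S2 bears O3, with a formal positive charge on S2 and a formal negative charge on O3. The other reactant, `C[C:4](C1CC1)=[CH2:8]`, carries a methyl group and a cyclopropyl group on C4, and its double bond runs to C8, a methylene end. The product is `CC(C)[C@H:6]1[S:2][O:3][CH2:8][C@@:4]1(C)C1CC1`, a ring of five atoms made up of C6, S2, O3, C8 and C4.

Two new bonds form, C6-C4 and O3-C8. C6-S2 drops to a single bond, and C4-C8 drops to a single bond. As drawn, from left to right, this step is a 1,3-dipolar cycloaddition of a sulfine (a thiocarbonyl oxide) to an alkene.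

The saddle point and the minima on both sides were optimised at B3LYP-D3(BJ)/def2-SVP. At that saddle point the reacting atoms form a ring of five atoms, and its shape is exo. The two remaining levels are single points on these geometries.

Two questions are open: how high is the barrier at each level, and how large is each shift against the geometry's own level? Throughout, energies are given in electronic energy at B3LYP-D3(BJ)/def2-SVP in the gas phase, unless something else is named, and a barrier is counted from the separated molecules.

The optimised saddle point has a barrier in electronic energy above the separated molecules at B3LYP-D3(BJ)/def2-SVP in the gas phase that comes to 11.5 kcal/mol. What separates the two sides of the step? The calculation gives a reaction energy in electronic energy between the separate, relaxed molecules of the two sides at B3LYP-D3(BJ)/def2-SVP in the gas phase that comes to -39.8 kcal/mol.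

What does M06-2X/6-311+G(d,p) give for this saddle point? Its single point yields a barrier in electronic energy above the separated molecules at M06-2X/6-311+G(d,p)//B3LYP-D3(BJ)/def2-SVP in the gas phase that comes to 16.5 kcal/mol. For reactants and product it yields a reaction energy in electronic energy between the separate, relaxed molecules of the two sides at M06-2X/6-311+G(d,p)//B3LYP-D3(BJ)/def2-SVP in the gas phase that comes to -43.6 kcal/mol. Set against B3LYP-D3(BJ)/def2-SVP, M06-2X/6-311+G(d,p)//B3LYP-D3(BJ)/def2-SVP raises the barrier, counted from the separated molecules, by 4.9 kcal/mol, both in electronic energy in the gas phase.

What does the last single point give? Here the saddle point has a barrier in electronic energy above the separated molecules at PBE0-D3(BJ)/def2-SVP//B3LYP-D3(BJ)/def2-SVP in the gas phase that comes to 11.4 kcal/mol. Reactants and product are separated by a reaction energy in electronic energy between the separate, relaxed molecules of the two sides at PBE0-D3(BJ)/def2-SVP//B3LYP-D3(BJ)/def2-SVP in the gas phase that comes to -46.9 kcal/mol. Set against B3LYP-D3(BJ)/def2-SVP, PBE0-D3(BJ)/def2-SVP//B3LYP-D3(BJ)/def2-SVP moves the barrier, counted from the separated molecules, by 0.1 kcal/mol, which counts as about the same, both in electronic energy in the gas phase. Outside that comparison, ωB97M-V/def2-TZVP, which benchmarks usually find more accurate, gives this step a barrier of 23.3 kcal/mol and a reaction energy of -31.7 kcal/mol on the same geometries.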